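`C[C:8]#[N+:9][C-:5](c1cccnc1)[CH:6]=[CH2:4]>>C[C:8]1=[N:9][C:5](c2cccnc2)=[CH:6][CH2:4]1`

`CO[C-:5]([CH:6]=[CH2:4])[N+:9]#[C:8]C>>CO[C:5]1=[CH:6][CH2:4][C:8](C)=[N:9]1`

As drawn, from left to right, either reaction is a 1,5-electrocyclisation of a C-vinyl nitrile ylide.

The two structures differ in one group, the one on C5: the 3-pyridyl member carries a 3-pyridyl group there, joined through a ring carbon, and the methoxy member carries a methoxy group, joined through its oxygen. In each reactant a chain of five atoms runs C8, N9, C5, C6, C4. C8 bears a methyl group and is triple-bonded to N9, which has a positive formal charge; C5 has a negative formal charge and is singly bonded to N9 and to C6; C6 is double-bonded to the terminal methylene carbon C4. In both reactions one bond forms, C8-C4, between the two ends of the chain, and no bond breaks. C6-C4 drops to a single bond, C5-C6 rises to a double bond, and C8-N9 is drawn as a double bond in the product. The changed group sits on the middle atom of the chain: C5 gains no new partner, and it stands one atom away from each end of the new bond. Each product is a neutral five-membered ring of four carbons and one nitrogen, with C8 carrying the methyl group, C4 as a ring methylene, and the 3-pyridyl or methoxy group on C5.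

The barriers are told in electronic energy, all of them at B3LYP-D3(BJ)/def2-SVP; gaps of 1.0 kcal/mol or less are left uncalled; both media are asked on one set of geometries, optimised in the gas phase; both members' barriers are counted from the reactant at its lowest located minimum. In the gas phase one finds a barrier of 11.5 kcal/mol for the 3-pyridyl member and of 10.1 kcal/mol for the methoxy member, a gap of 1.4 kcal/mol with the methoxy member as the lower. The 3-pyridyl member comes to a barrier of 11.1 kcal/mol in a conductor-like polarizable continuum model of acetonitrile, the methoxy member to one of 9.9 kcal/mol: the two lie 1.2 kcal/mol apart, and the methoxy member has the lower barrier. The barriers move by -0.4 kcal/mol for the 3-pyridyl member and by -0.2 kcal/mol for the methoxy member between the gas phase and the conductor-like model of acetonitrile; taken as the methoxy member's barrier less the 3-pyridyl member's, the gap is -1.4 kcal/mol in the gas phase and -1.2 kcal/mol in the conductor-like model of acetonitrile, a move of 0.2 kcal/mol. Among 112 counted pairs that 98 reactions of the class form, by size, the median move is 0.3 kcal/mol for a barrier and 0.3 kcal/mol for a gap, and eight gaps of ten move by 0.5 kcal/mol or less; of the 57 pairs whose gap is called in the gas phase, the order is kept in the conductor-like model of acetonitrile by 48, turned round by none and too close to call for 9; this pair is among those counted. For a further pair of this class, the gap in the conductor-like model of acetonitrile is usually found within 0.5 kcal/mol of the gap in the gas phase; a barrier by itself moves by 0.3 kcal/mol in the median, no further than a gap (0.3 kcal/mol); these numbers are on the change of medium alone, not on how true the continuum model is. Worked on this pair: a move of 0.2 kcal/mol, within the 0.5 kcal/mol that eight of ten keep; and the order stands: the lower barrier is the methoxy member's in the gas phase and in the conductor-like model of acetonitrile.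

How often such an estimate holds was counted on some computed cases of the class; for further cases it may hold less often.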